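Which groups sit on the reacting atoms of `C=C[N:4]=[N+:9]=[N-:5].CCC(=O)/[CH:1]=[CH:8]/C>>C=C[N:4]1[N:9]=[N:5][C@H:1](C(=O)CC)[C@H:8]1C`?

The step drawn here, read from left to right, is a 1,3-dipolar cycloaddition of an azide to an alkene.

The azide `C=C[N:4]=[N+:9]=[N-:5]` carries a vinyl group on N4, the nitrogen bonded to carbon. Its middle nitrogen, N9, bears a formal plus charge, and its end nitrogen, N5, bears a formal minus charge.

What does the other molecule bring? The alkene `C/[CH:8]=[CH:1]/C(=O)CC` has a double bond, C8-C1, between two carbons that each bear one hydrogen. C1 is bonded to the carbonyl carbon of a ketone, and that carbonyl carbon also bears an ethyl group. C8 carries a methyl group. As drawn, the carbonyl group and the methyl group lie trans across C8-C1.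

Which bonds change? N4-C8 and N5-C1 are the two new bonds. N4-N9 drops to a single bond, and C8-C1 drops to a single bond.

What does the product look like? In `C=C[N:4]1[N:9]=[N:5][C@H:1](C(=O)CC)[C@H:8]1C`, N4, N9, N5, C1 and C8 make up the ring. The formal charges of the azide are gone, and C1 and C8 are stereocentres.

Barriers are heights above the separated molecules; nothing was optimised in a solvent model: the gas-phase geometries are kept, and the energy in such a model is computed on them as they are; all barriers rest on electronic energies from B3LYP-D3(BJ)/def2-SVP.

This step's barrier stands at 10.6 kcal/mol in the gas phase and at 11.3 kcal/mol in a conductor-like polarizable continuum model of toluene; the shift with the change of medium is +0.7 kcal/mol.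

Among the steps counted for the class, 759 in all, the same change of medium shifts the barrier by +0.9 kcal/mol in the median, and by +0.4 kcal/mol to +1.6 kcal/mol in eight of ten; this step, itself counted, lies within that span.

Turning to a further step of this class, its barrier in the gas phase plus 0.9 kcal/mol stands for the one in the conductor-like model of toluene; the margin that goes with the estimate is 0.7 kcal/mol, the farthest that the span runs from its median; the margin is on the shift alone, not on how true the continuum model is; the margin of this class is larger than half of its median shift (0.7 kcal/mol against 0.9 kcal/mol): in eight of ten counted steps the barrier shifts the same way, by +0.4 kcal/mol at one end and +1.6 kcal/mol at the other.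

Carried out on this step, the rule gives 10.6 kcal/mol plus 0.9 kcal/mol, that is 11.5 kcal/mol, and the calculation in the conductor-like model of toluene has 11.3 kcal/mol, a distance of 0.2 kcal/mol, inside the margin; the barrier in the gas phase, left as it is, lies 0.7 kcal/mol from the value computed in the conductor-like model of toluene.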